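`CC([CH2:2][C:3]([N:4]1[CH2:5]CC(c2nnn(-c3ccccc3F)c2)=C[CH2:6]1)=[O:1])(C)C`

Start with what stays the same on both sides of the step: the ring around N4 with its alkene, the triazole on that ring, the fluorophenyl group on the triazole, and the tert-butyl group on C2. Here is the molecule.

`CC([CH2:2][C:3]([N:4]1[CH2:5]CC(c2nnn(-c3ccccc3F)c2)=C[CH2:6]1)=[O:1])(C)C`

Read the moving part off the drawing: C3-N4 joins the carbonyl carbon to the ring nitrogen. No bond forms or breaks: this is a turn around the bond from carbon to nitrogen of a tertiary amide. What tells the two sides apart? At the start C5 stands on the side of O1, and at the end C6 does. A neural network potential named OrbMol v2 provided geometries and energies.

The forecaster saw the structures, the kind of step and a remark on the starting form, and no number. It reasoned that the nitrogen fed its lone pair into the carbonyl, that turning the bond broke this overlap, and that this loss set most of the barrier, with nothing around the gas-phase molecule to support the polar planar form. It took a plain dialkyl amide as its baseline and then trimmed that value a little. The ring nitrogen pyramidalised easily at the saddle, the allylic carbon C6 made the nitrogen slightly poorer in electrons, and twisting relieved the crowding between C2 and the ring carbon opposite O1. It judged the two ends about equal in energy, as C5 and C6 differed only subtly, and it set aside the distant triazole and fluorophenyl groups as too weak in their electronics to matter. At the saddle, it reasoned, the lone pair left the carbonyl and the moving bond took on a single-bond length.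

Now turn to the calculation. What does the turn cost? Numbers mean gas-phase electronic energy, counted from the starting minimum. The molecule makes a climb of 14.1 kcal/mol to the saddle point. The path started from a single starting conformer. The end lies at -0.6 kcal/mol against the start, which counts as level. The guess of 15.5 kcal/mol for the barrier was 1.4 kcal/mol too high.

What happens to the moving bond? C3-N4 passes from 1.37 Å at the start to 1.45 Å at the saddle and to 1.36 Å at the end. The forecast of 1.45 Å for the axis at the saddle point met the computed value. And the nitrogen? The total of the bond angles around N4 goes from 360° at the start to about 330° at the saddle point and to 360° at the end. Only one of the two paths over the top was computed. Where do the ring carbons go? At the saddle point C5 and C6 straddle the carbonyl plane and lean toward O1. The dihedral angle O1-C3-N4-C6 is about 180° at the start, 62° in the transition structure and about 0° at the end. The dihedral angle O1-C3-N4-C5 reads -60° at the transition state, against about 0° at the start and about -175° at the end. Does the turn stay local to the ring side? The group joined through C2-C3 turns as well. What about the carbonyl? C3-O1 is 1.22 Å at the start, 1.20 Å at the transition state and 1.22 Å at the end. C3-C2 reads 1.50 Å in the transition structure, against 1.52 Å at the start and 1.52 Å at the end. OrbMol v2 was fitted to ωB97M-V in def2-TZVPD.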